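Begin with me at the reactant end of the path, where you have two partners on the board, each with its bonds exactly as drawn on the left of this reaction: `[BH3-:3][NH3+:6].Fc1cccc([N:5]=[CH2:8])c1>>[BH2:3][NH2:6].Fc1cccc([NH:5][CH3:8])c1`. As drawn, from left to right, this step is a transfer of two hydrogens from an amine borane to an imine.

Take the left-hand partner. B3 and N6 are bonded to each other, B3 carries three hydrogens and a formal negative charge, and N6 carries three hydrogens and a formal positive charge. Of those six hydrogens you need to watch two: H3 on B3 and H6 on N6. Now take the other partner. N5 is joined by a double bond to C8, a methylene end, and by a single bond to a six-membered ring that also carries a fluorine. Keep that ring in view, though none of its bonds stand among those that change.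

Now read off the right-hand side. The former H6 sits on N5 and the former H3 sits on C8. You can write down the bookkeeping yourself: H6-N6 breaks, B3-H3 breaks, H6-N5 forms, and H3-C8 forms. That makes two bonds that form and two that break. C8-N5 drops to a single bond, as the drawing tells you. The two hydrogens come from neighbouring atoms of one partner and land on neighbouring atoms of the other.

You need a word on the language for what comes next. For the bonds, the bond orders are of Wiberg's kind, in the IAO basis. Barriers are counted from the complex of the two partners; unless something else is named they are given in electronic energy, in the gas phase, at B3LYP-D3(BJ)/def2-SVP.

Now let us walk the path with H3 and H6 in view. Along the path the bonds change in one stage. Where does the transition state lie? The transition state comes at 43% of the stretch of the path in which the bonds change. What do the four bonds around H3 and H6 look like at that spot? At 43% of the stretch of the path in which the bonds change the electronic energy at B3LYP-D3(BJ)/def2-SVP in the gas phase is 12.9 kcal/mol above the complex of the two partners, with H6-N5 at 1.46 Å (bond order 0.30), H3-C8 at 1.40 Å (0.43), H6-N6 at 1.16 Å (0.60), B3-H3 at 1.39 Å (0.51).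

How high is the barrier? The calculation finds a barrier in electronic energy above the complex of the two partners at B3LYP-D3(BJ)/def2-SVP in the gas phase that comes to 12.9 kcal/mol. Beside it stands a barrier in electronic energy above the complex of the two partners at ωB97M-V/def2-TZVP//B3LYP-D3(BJ)/def2-SVP in the gas phase that comes to 17.6 kcal/mol.

How far have the bonds come at the saddle point? Judged by how far the bond changes have come at the transition state, 36% on average (under 40% early, over 60% late), the transition state is early; the per cent of the stretch says where it lies on the way, which is another measure.

And where do H3 and H6 stand on the far side of the barrier, with C8 and N5 on one hand and B3 and N6 on the other? At 97% of the stretch of the path in which the bonds change the electronic energy at B3LYP-D3(BJ)/def2-SVP in the gas phase is 18.3 kcal/mol below the complex of the two partners, with H6-N5 at 1.02 Å (bond order 0.87), H3-C8 at 1.11 Å (0.87), H6-N6 at 2.13 Å (0.03), B3-H3 at 1.89 Å (0.07). The point at 97% of that stretch is not the path's end: its energy stands 11.5 kcal/mol above the minimum at the product end of the path. In the calculation the step has a reaction energy of -29.8 kcal/mol in electronic energy between the minima at the two ends of the path at B3LYP-D3(BJ)/def2-SVP in the gas phase.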